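`C=[C:5]1NO[CH:2]([NH:6]C)[CH2:4]1`

C2 of `C=[C:5]1NO[CH:2]([NH:6]C)[CH2:4]1` carries a methylamino group through N6, the ring oxygen and one hydrogen. C5 carries a methylene group by a double bond and the ring nitrogen, which bears one hydrogen. C4 is the ring methylene between C2 and C5, and the adjacent ring oxygen and ring nitrogen close a ring of five members. The step leads to `C=[C:5](NO[CH:2]=[CH2:4])[NH:6]C`.

The class of this step gathers steps that start from one molecule, drawn from two public data sets and recomputed alike, in each of which, as here, a carbon-nitrogen bond forms, a carbon-carbon bond breaks, a carbon-nitrogen bond breaks and a carbon-carbon single bond becomes a double bond. Of a structure only the changing bonds, and which of them have an atom in common, decide on membership; 10 non-hydrogen atoms is the largest member's size.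

Which bonds change between the labelled atoms? The methylamino nitrogen changes its carbon partner: N6-C5 forms and N6-C2 breaks. C5-C4 breaks as well, and the ring of five opens. C2-C4 rises to a double bond. At the saddle point, the reacting atoms N6, C5, C4 and C2 form a ring of four atoms.

What is new in the product? It is an open chain. C5 now bears N6, the former ring nitrogen and its methylene group. C2 bears the oxygen and one hydrogen and is doubly bonded to C4, a terminal methylene, which makes a vinyl group on oxygen.

Geometries from B3LYP-D3(BJ)/def2-SVP; on them electronic energies in the gas phase, barriers from the minimum at the reactant end of the path.

-0.5 kcal/mol: by so much this step's barrier moves from B3LYP-D3(BJ)/def2-SVP, 87.5 kcal/mol, to ωB97M-V/def2-TZVP, 87.0 kcal/mol. Among the 419 steps of its class computed alike the median move is +3.8 kcal/mol; between +0.7 kcal/mol and +7.7 kcal/mol lie eight of ten: this step lies under the lower end of that span. A median move of +3.8 kcal/mol is less than the scatter around it: the allowance counts for more than the median; for a next step of this class computed alike, add the class's median to its barrier at B3LYP-D3(BJ)/def2-SVP and allow 3.9 kcal/mol either way for the barrier at ωB97M-V/def2-TZVP: of the steps counted, eight of ten or more bear that out. Left as it stands, this step's 87.5 kcal/mol at B3LYP-D3(BJ)/def2-SVP lies 0.5 kcal/mol from its barrier at ωB97M-V/def2-TZVP; the sum with the median, 91.3 kcal/mol, is 4.3 kcal/mol off, outside the allowance; for this one step adding the median widens the miss. This step belongs to the 419 steps counted.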